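What sits on the reacting atoms in the step `C=CC[N:3]=[N+:9]=[N-:4].FC(F)[C:2]#[CH:6]>>C=CC[n:3]1[n:9][n:4][cH:6][c:2]1C(F)F`? N3 carries the allyl group and N4 is the bare end of the azide. C2 carries the difluoromethyl group and C6 carries one hydrogen. The step drawn here, read from left to right, is a 1,3-dipolar cycloaddition of an azide to an alkyne. The two bonds that form are N3-C2 and N4-C6. The product as drawn holds a five-membered ring.

How high should the climb be? The forecaster reasoned that the azide must bend and that both of its ends must reorganize at once. The difluoromethyl group should lower the alkyne's unoccupied orbital, and that should make the alkyne a better partner for the azide. In the forecaster's view this mild activation would bring the barrier down somewhat. And what of the energy of the whole step? The forecaster reasoned that giving up a triple bond and an azide for a ring with two new sigma bonds should release a great deal of energy.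

Before any number, a convention has to be known: unless the sentence names something else, read every energy as electronic energy at ωB97M-V/def2-TZVP on geometries from B3LYP-D3(BJ)/def2-SVP in the gas phase and every barrier as measured from the separated molecules. What, then, does the saddle point cost? The calculation gives a barrier of 16.2 kcal/mol in electronic energy above the separated molecules at ωB97M-V/def2-TZVP//B3LYP-D3(BJ)/def2-SVP in the gas phase. The blind forecast of 24.0 kcal/mol for the barrier in electronic energy above the separated molecules at ωB97M-V/def2-TZVP//B3LYP-D3(BJ)/def2-SVP in the gas phase lies 7.8 kcal/mol over the calculated value.

Is bare electronic energy the quantity that a chemist needs? The first correction to ask about is zero-point energy, which brings a barrier of 17.0 kcal/mol in electronic energy with zero-point energy above the separated molecules at ωB97M-V/def2-TZVP//B3LYP-D3(BJ)/def2-SVP in the gas phase. Enthalpy comes next, with a barrier of 16.5 kcal/mol in enthalpy above the separated molecules at ωB97M-V/def2-TZVP//B3LYP-D3(BJ)/def2-SVP in the gas phase. Free energy is the next question, and the harmonic treatment answers with a barrier of 29.8 kcal/mol in free energy (harmonic, 1 atm) above the separated molecules at ωB97M-V/def2-TZVP//B3LYP-D3(BJ)/def2-SVP in the gas phase. Treating the low modes separately yields a barrier of 30.4 kcal/mol in free energy (low modes after Grimme, 1 atm) above the separated molecules at ωB97M-V/def2-TZVP//B3LYP-D3(BJ)/def2-SVP in the gas phase. One choice remains open. The standard state of a free energy for dissolved species is the reference concentration to which every species is referred. In the harmonic treatment the new standard state gives a barrier of 27.9 kcal/mol in free energy (harmonic, 1 M) above the separated molecules at ωB97M-V/def2-TZVP//B3LYP-D3(BJ)/def2-SVP in the gas phase. With the low modes treated as well, the figure to quote is a barrier of 28.5 kcal/mol in free energy (low modes after Grimme, 1 M) above the separated molecules at ωB97M-V/def2-TZVP//B3LYP-D3(BJ)/def2-SVP in the gas phase.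

From where should the count begin? The two partners also form a complex, and the count can start there instead. That zero gives a barrier of 20.2 kcal/mol in electronic energy above the complex of the two partners at ωB97M-V/def2-TZVP//B3LYP-D3(BJ)/def2-SVP in the gas phase. How far apart do the two zeros lie? Counted from the complex of the two partners the barrier in electronic energy at B3LYP-D3(BJ)/def2-SVP in the gas phase is 5.7 kcal/mol higher than counted from the separated molecules. One caution: in a basis of this size each partner borrows the other's basis functions once the two are close, which lowers the complex and the transition state by a few kcal/mol against the separated molecules (basis-set superposition).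

Where does the step lead? The path ends with a -74.2 kcal/mol reaction energy in electronic energy between the minima at the two ends of the path at ωB97M-V/def2-TZVP//B3LYP-D3(BJ)/def2-SVP in the gas phase. The geometry method gives a -73.8 kcal/mol reaction energy in electronic energy between the minima at the two ends of the path at B3LYP-D3(BJ)/def2-SVP in the gas phase. The separate molecules show a -78.2 kcal/mol reaction energy in electronic energy between the separate, relaxed molecules of the two sides at ωB97M-V/def2-TZVP//B3LYP-D3(BJ)/def2-SVP in the gas phase. The blind forecast of -66.0 kcal/mol for the reaction energy in electronic energy between the separate, relaxed molecules of the two sides at ωB97M-V/def2-TZVP//B3LYP-D3(BJ)/def2-SVP in the gas phase lies 12.2 kcal/mol over the calculated value.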